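How high is the barrier of the step below, and how far does its value differ from one level of theory to another? In the reactant `CC[B:4](CC)[C@H:7]1[CH:9]=[CH:2][CH:1]=[C:3]1C(F)(F)F`, B4 bears two ethyl groups and is bonded to C7, a ring carbon carrying one hydrogen. The ring neighbours of C7 are C9, which carries a hydrogen, and C3, which bears the trifluoromethyl group. The ring of the reactant has five carbon atoms. In the product `CC[B:4](CC)[C@@H:9]1[CH:7]=[C:3](C(F)(F)F)[CH:1]=[CH:2]1`, B4 is bonded to C9, and the trifluoromethyl group is still on C3.

Reading the two structures side by side, B4-C9 forms and B4-C7 breaks. In the ring, C7-C3 rises to a double bond, C2-C1 rises to a double bond, C9-C2 drops to a single bond and C1-C3 drops to a single bond. The step drawn here, read from left to right, is a [1,5]-sigmatropic shift of a boryl group around a cyclopentadiene ring.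

The saddle point and the minima on both sides were optimised at B3LYP-D3(BJ)/def2-SVP; every other level named here is a single point on those structures. Two things are open: how high does the saddle point stand above the reactant, and where does the product lie relative to it?

Unless something else is named, an energy here is an electronic energy at B3LYP-D3(BJ)/def2-SVP in the gas phase and a barrier is counted from the reactant at its lowest located minimum. For the optimised structures the calculation finds a 6.9 kcal/mol barrier at B3LYP-D3(BJ)/def2-SVP in the gas phase, in electronic energy, above the reactant at its lowest located minimum. The two minima are separated by a 2.3 kcal/mol reaction energy at B3LYP-D3(BJ)/def2-SVP in the gas phase, in electronic energy, between the reactant and the product, each at its lowest located minimum.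

The first single point keeps the basis set of the optimisation and yields a 6.7 kcal/mol barrier at B3LYP/def2-SVP//B3LYP-D3(BJ)/def2-SVP in the gas phase, in electronic energy, above the reactant at its lowest located minimum. Its figure for the two ends of the step is a 1.5 kcal/mol reaction energy at B3LYP/def2-SVP//B3LYP-D3(BJ)/def2-SVP in the gas phase, in electronic energy, between the reactant and the product, each at its lowest located minimum. Set against B3LYP-D3(BJ)/def2-SVP, B3LYP/def2-SVP//B3LYP-D3(BJ)/def2-SVP moves the barrier, counted from the reactant at its lowest located minimum, by 0.2 kcal/mol: the two values count as about the same; both barriers are in electronic energy in the gas phase.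

Another functional on that basis set comes out with a 6.3 kcal/mol barrier at ωB97X-D/def2-SVP//B3LYP-D3(BJ)/def2-SVP in the gas phase, in electronic energy, above the reactant at its lowest located minimum. For the two ends, the computed figure is a 1.9 kcal/mol reaction energy at ωB97X-D/def2-SVP//B3LYP-D3(BJ)/def2-SVP in the gas phase, in electronic energy, between the reactant and the product, each at its lowest located minimum. Set against B3LYP-D3(BJ)/def2-SVP, ωB97X-D/def2-SVP//B3LYP-D3(BJ)/def2-SVP moves the barrier, counted from the reactant at its lowest located minimum, by 0.6 kcal/mol: the two values count as about the same; both barriers are in electronic energy in the gas phase.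

Now the basis set changes while this functional stays. The next single point returns a 6.2 kcal/mol barrier at ωB97X-D/def2-TZVP//B3LYP-D3(BJ)/def2-SVP in the gas phase, in electronic energy, above the reactant at its lowest located minimum. Between reactant and product it places a 0.5 kcal/mol reaction energy at ωB97X-D/def2-TZVP//B3LYP-D3(BJ)/def2-SVP in the gas phase, in electronic energy, between the reactant and the product, each at its lowest located minimum. Set against B3LYP-D3(BJ)/def2-SVP, ωB97X-D/def2-TZVP//B3LYP-D3(BJ)/def2-SVP moves the barrier, counted from the reactant at its lowest located minimum, by 0.7 kcal/mol: the two values count as about the same; both barriers are in electronic energy in the gas phase.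

One further basis set with this functional remains, and there the saddle point stands at a 6.7 kcal/mol barrier at ωB97X-D/6-311+G(d,p)//B3LYP-D3(BJ)/def2-SVP in the gas phase, in electronic energy, above the reactant at its lowest located minimum. The two ends of the step are then separated by a 0.8 kcal/mol reaction energy at ωB97X-D/6-311+G(d,p)//B3LYP-D3(BJ)/def2-SVP in the gas phase, in electronic energy, between the reactant and the product, each at its lowest located minimum. Set against B3LYP-D3(BJ)/def2-SVP, ωB97X-D/6-311+G(d,p)//B3LYP-D3(BJ)/def2-SVP moves the barrier, counted from the reactant at its lowest located minimum, by 0.2 kcal/mol: the two values count as about the same; both barriers are in electronic energy in the gas phase.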